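`CC(C)(C)C[c:1]1[n:8][n:5][n:4](C)[n:2]1`

Two ring bonds, C1-N8 and N4-N5, have to break in `CC(C)(C)C[c:1]1[n:8][n:5][n:4](C)[n:2]1>>CC(C)(C)C[C:1]#[N+:2][N-:4]C.[N:5]#[N:8]`. The starting ring has five atoms: C1, which carries the neopentyl group, then N2, N4 with its methyl group, N5 and N8. N5 and N8 leave as dinitrogen, drawn with a triple bond. C1 and N2 stay joined and are drawn with a triple bond in the open-chain product, where N2 carries the formal positive charge and N4 the formal negative charge. As drawn, from left to right, this step is a loss of dinitrogen from a 2,5-disubstituted tetrazole to a nitrile imine.

The saddle point of this step and the minima on both sides were optimised at B3LYP-D3(BJ)/def2-SVP, and each further level here is a single-point energy on those structures. How high does the saddle point lie at each level? What reaction energy does each level give? And how far does the barrier at each further level stand from the barrier at the level that supplied the structures?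

Energies are given in electronic energy at B3LYP-D3(BJ)/def2-SVP in the gas phase, unless something else is named, and a barrier is counted from the reactant at its lowest located minimum. Starting from the optimisation's own level, the calculation gives a barrier of 43.6 kcal/mol in electronic energy above the reactant at its lowest located minimum at B3LYP-D3(BJ)/def2-SVP in the gas phase. Between the tetrazole and the two products it finds a reaction energy in electronic energy between the separate, relaxed molecules of the two sides at B3LYP-D3(BJ)/def2-SVP in the gas phase that comes to 27.2 kcal/mol.

Two further levels remain, taken one functional after another. The single points of the next level yield a barrier of 49.5 kcal/mol in electronic energy above the reactant at its lowest located minimum at M06-2X/def2-TZVP//B3LYP-D3(BJ)/def2-SVP in the gas phase. Across the step from ring to products, the calculation there places a reaction energy in electronic energy between the separate, relaxed molecules of the two sides at M06-2X/def2-TZVP//B3LYP-D3(BJ)/def2-SVP in the gas phase that comes to 24.0 kcal/mol. In electronic energy in the gas phase, the change from B3LYP-D3(BJ)/def2-SVP to M06-2X/def2-TZVP//B3LYP-D3(BJ)/def2-SVP raises the barrier, counted from the reactant at its lowest located minimum, by 5.9 kcal/mol. The remaining level brings a barrier of 50.3 kcal/mol in electronic energy above the reactant at its lowest located minimum at ωB97X-D/6-311+G(d,p)//B3LYP-D3(BJ)/def2-SVP in the gas phase. For the two sides of the step, it has a reaction energy in electronic energy between the separate, relaxed molecules of the two sides at ωB97X-D/6-311+G(d,p)//B3LYP-D3(BJ)/def2-SVP in the gas phase that comes to 28.9 kcal/mol. In electronic energy in the gas phase, the change from B3LYP-D3(BJ)/def2-SVP to ωB97X-D/6-311+G(d,p)//B3LYP-D3(BJ)/def2-SVP raises the barrier, counted from the reactant at its lowest located minimum, by 6.8 kcal/mol.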